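`O=[S:3]1(=O)[CH2:5][C:4](Cl)=[C:1](C(F)F)[CH2:6]1`

Two methylene groups, C5 and C6, flank the sulfur atom S3 in the five-membered ring of `O=[S:3]1(=O)[CH2:5][C:4](Cl)=[C:1](C(F)F)[CH2:6]1`, and S3 also bears two oxygen atoms. The whole step as drawn is `O=[S:3]1(=O)[CH2:5][C:4](Cl)=[C:1](C(F)F)[CH2:6]1>>O=[S:3]=O.FC(F)[C:1]([C:4](Cl)=[CH2:5])=[CH2:6]`. As drawn, from left to right, this step is a cheletropic loss of sulfur dioxide from a 3-sulfolene to a diene.

C4, the ring neighbour of C5, carries a chlorine atom. C1, the ring neighbour of C6, carries a difluoromethyl group, whose carbon holds two fluorine atoms and one hydrogen. C4 and C1 are the two carbons of the one double bond in the ring. The left side is this single neutral molecule, and the right side has two neutral molecules. One of them is sulfur dioxide, `O=[S:3]=O`, whose sulfur is S3. The other is the open-chain diene `[CH2:5]=[C:4](Cl)[C:1](=[CH2:6])C(F)F`, its four-carbon chain running C5, C4, C1, C6, with a methylene end at C5 and another at C6. The bond C5-S3 breaks, and C6-S3 breaks in the same step. The drawing shows no bond between atoms that stand apart on the left side. C5-C4 rises to a double bond, C1-C6 rises to a double bond, and C4-C1 drops to a single bond.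

Electronic energies in the gas phase are used throughout; reaction energies are differences between the separate, relaxed molecules of the two sides; both levels are run on one set of geometries, from B3LYP-D3(BJ)/def2-SVP. For this step the calculation gives a reaction energy of 7.1 kcal/mol at B3LYP-D3(BJ)/def2-SVP and of 12.8 kcal/mol at B3LYP-D3(BJ)/def2-TZVP, a shift of +5.7 kcal/mol. In this class, with 493 steps counted, the same change of level shifts the reaction energy by +4.1 kcal/mol in the median, by +2.3 kcal/mol to +5.6 kcal/mol in eight of ten; this step is among those counted and lies over that span. Given a further step of the class, the class's rule gives its reaction energy at B3LYP-D3(BJ)/def2-TZVP as the one at B3LYP-D3(BJ)/def2-SVP plus 4.1 kcal/mol, usually to within 1.8 kcal/mol, that span's farthest reach from its median; such a margin covers the move from one level to the other and says nothing of the error left at the second. This step by the rule: 7.1 kcal/mol plus 4.1 kcal/mol comes to 11.2 kcal/mol, where B3LYP-D3(BJ)/def2-TZVP gives 12.8 kcal/mol, 1.6 kcal/mol away, inside the margin; since the margin is the span's longer side, a step beyond the end nearer the median can still lie inside it.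

How often such an estimate holds was counted on some computed cases of the class; for further cases it may hold less often.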